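In `C/[N+:2]([CH2-:1])=[CH:9]/[C:8](C)=O` the nitrogen N2 carries a methyl group and a formal positive charge. At one end of it stands C1, a methylene carbon with a formal negative charge; at the other stands C9, which carries one hydrogen and an acetyl group, joined through its carbonyl carbon C8. In `C/[CH:4]=[CH:6]/C` the two alkene carbons C4 and C6 each carry one methyl group and one hydrogen. The step as drawn reads `C/[N+:2]([CH2-:1])=[CH:9]/[C:8](C)=O.C/[CH:4]=[CH:6]/C>>C[N:2]1[CH2:1][C@@H:6](C)[C@H:4](C)[C@H:9]1[C:8](C)=O`. The step drawn here, read from left to right, is a 1,3-dipolar cycloaddition of an azomethine ylide to an alkene.

Two bonds form, C9-C4 and C1-C6. C4-C6 and N2-C9 each drop to a single bond, and a five-membered ring closes through N2, C1, C6, C4 and C9. In the product the acetyl group remains on C9, a methyl group remains on each of C4 and C6, and N2 keeps its methyl group.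

The saddle point of this step and the minima on both sides were optimised at B3LYP-D3(BJ)/def2-SVP, and at the saddle point the acetyl carbonyl group is s-cis to the reacting N2-C9 double bond. Every other level in this discussion is a single point on those structures. That leaves three questions open. How high is the barrier at the geometry's own level? What barrier and what reaction energy does each of the other levels assign to these same structures? And how far does each of those barriers stand from the barrier at the geometry's own level?

Unless something else is named, an energy here is an electronic energy at B3LYP-D3(BJ)/def2-SVP in the gas phase and a barrier is counted from the separated molecules. For the structures as optimised, the calculation arrives at a barrier of 3.9 kcal/mol in electronic energy above the separated molecules at B3LYP-D3(BJ)/def2-SVP in the gas phase. The single points then begin with a barrier of 7.9 kcal/mol in electronic energy above the separated molecules at B3LYP-D3(BJ)/def2-TZVP//B3LYP-D3(BJ)/def2-SVP in the gas phase. Next comes a barrier of 8.1 kcal/mol in electronic energy above the separated molecules at ωB97M-V/def2-TZVP//B3LYP-D3(BJ)/def2-SVP in the gas phase. The remaining single point yields a barrier of 5.9 kcal/mol in electronic energy above the separated molecules at ωB97X-D/def2-SVP//B3LYP-D3(BJ)/def2-SVP in the gas phase.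

Now the reaction energies, starting again from the geometry's own level. There the calculation has a reaction energy that comes to -50.0 kcal/mol in electronic energy between the separate, relaxed molecules of the two sides at B3LYP-D3(BJ)/def2-SVP in the gas phase. The single points, in the same order, begin with a reaction energy that comes to -43.2 kcal/mol in electronic energy between the separate, relaxed molecules of the two sides at B3LYP-D3(BJ)/def2-TZVP//B3LYP-D3(BJ)/def2-SVP in the gas phase. Next comes a reaction energy that comes to -56.7 kcal/mol in electronic energy between the separate, relaxed molecules of the two sides at ωB97M-V/def2-TZVP//B3LYP-D3(BJ)/def2-SVP in the gas phase. The remaining single point yields a reaction energy that comes to -60.6 kcal/mol in electronic energy between the separate, relaxed molecules of the two sides at ωB97X-D/def2-SVP//B3LYP-D3(BJ)/def2-SVP in the gas phase.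

What remains is the distance of each barrier from the reference. Taking the levels in the same order, with B3LYP-D3(BJ)/def2-SVP as the reference, B3LYP-D3(BJ)/def2-TZVP//B3LYP-D3(BJ)/def2-SVP gives a barrier, counted from the separated molecules, that is 4.0 kcal/mol higher, in electronic energy in the gas phase. Next, with B3LYP-D3(BJ)/def2-SVP as the reference, ωB97M-V/def2-TZVP//B3LYP-D3(BJ)/def2-SVP gives a barrier, counted from the separated molecules, that is 4.2 kcal/mol higher, in electronic energy in the gas phase. And for the remaining single point, with B3LYP-D3(BJ)/def2-SVP as the reference, ωB97X-D/def2-SVP//B3LYP-D3(BJ)/def2-SVP gives a barrier, counted from the separated molecules, that is 2.0 kcal/mol higher, in electronic energy in the gas phase.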